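`Fc1cccc([C:1]#[N+:4][O-:2])c1.CS[CH:7]=[CH2:3]`

I start with the bonds. C1-C3 forms. O2-C7 forms. Those are the two new bonds, and I write them down before anything else.

Now the molecules. One partner is `Fc1cccc([C:1]#[N+:4][O-:2])c1`. Its C1 is attached to the fluorophenyl ring and is drawn with a triple bond to N4. N4 has a formal positive charge, and O2 on its other side has a formal negative charge. The other partner is `CS[CH:7]=[CH2:3]`. C7 bears the methylthio group. C3 is the plain methylene end.

The product is `CS[C@H:7]1[O:2][N:4]=[C:1](c2cccc(F)c2)[CH2:3]1`. I trace its ring atom by atom: C7, O2, N4, C1, C3, and back to C7. Five atoms, so a five-membered ring is made. In the drawing, C1-N4 drops to a double bond. C3-C7 drops to a single bond. The oxygen ends up on the carbon that holds the sulfur, and the methylene carbon ends up next to the aryl-bearing carbon.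

The reacting atoms form a ring of five atoms at the saddle point. That gives me my questions. Where on the path does the transition state lie? How high is it? Do the two new bonds change as a pair, or one and then the other? And where do the atoms stand at the product end?

I need conventions before I quote anything. On bonding, the charges are IAO charges and the bond orders are of Wiberg's kind, in the IAO basis. On energies, barriers are counted from the complex of the two partners; unless something else is named they are given in electronic energy, in the gas phase, at B3LYP-D3(BJ)/def2-SVP.

I walk from the reactant end. What I want to see is the two gaps, carbon to carbon and oxygen to carbon, and what bond order each one carries. In the calculation, 26% into the stretch of the path in which the bonds change, the electronic energy at B3LYP-D3(BJ)/def2-SVP in the gas phase stands at 14.4 kcal/mol above the complex of the two partners; C1-C3 is 2.21 Å long (bond order 0.28), O2-C7 is 2.54 Å long (0.15).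

Is that the summit? I check the location of the saddle point itself: the transition state lies at 27% of the stretch of the path in which the bonds change. And as a verdict on its character, judged by how far the bond changes have come, the transition state is early.

Now the height. For the path itself I note a 14.4 kcal/mol barrier in electronic energy above the complex of the two partners at B3LYP-D3(BJ)/def2-SVP in the gas phase. A second energy on the same geometry yields a 17.5 kcal/mol barrier in electronic energy above the complex of the two partners at ωB97M-V/def2-TZVP//B3LYP-D3(BJ)/def2-SVP in the gas phase.

Next, the sequence. I have two new bonds and I want to know how they are ordered over the whole stretch. For that I look at where each one passes the midpoint of its own change. For the carbon-carbon bond, C1-C3 reaches half of its change at 38% of the stretch of the path in which the bonds change. For the oxygen-carbon bond, O2-C7 reaches half of its change at 62% of that stretch. As for the sequence, along the path C1-C3 changes before O2-C7.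

Does any intermediate sit between the two events? On the shape of the profile, the path runs in one stage.

One thing is left. I go to the product end and look at the same two distances again, now inside the closed ring, along with the energy there. Computed for that end, 98% into the stretch of the path in which the bonds change, the electronic energy at B3LYP-D3(BJ)/def2-SVP in the gas phase stands at 30.0 kcal/mol below the complex of the two partners; C1-C3 is 1.53 Å long (bond order 0.98), O2-C7 is 1.61 Å long (0.82).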